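A chlorine atom and a cyano group stand on or next to the reacting atoms in `Cl[C:1]1=[CH:3]C[CH:2]=[CH:4]1.N#C[C:7]#[CH:5]>>N#C[C:7]1=[CH:5][C@@H:3]2C[C@H:2]1[CH:4]=[C:1]2Cl`. As drawn, from left to right, this step is a Diels-Alder reaction with an alkyne as the dienophile. The diene `Cl[C:1]1=[CH:3]C[CH:2]=[CH:4]1` is a five-membered carbon ring with a single methylene group as its one saturated member. Its two ends, C3 and C2, each carry one hydrogen and are both bonded to that methylene carbon. The chlorine sits on C1, an inner diene carbon adjacent to C3, while C4, the other inner carbon, carries one hydrogen and is adjacent to C2. The alkyne `[CH:5]#[C:7]C#N` has a terminal carbon, C5, with one hydrogen, and an inner carbon, C7, with the cyano group. The product `N#C[C:7]1=[CH:5][C@@H:3]2C[C@H:2]1[CH:4]=[C:1]2Cl` is bicyclic, with the methylene carbon as the bridge between C3 and C2, and it holds two carbon-carbon double bonds. Two bonds form: C3-C5 joins the hydrogen-bearing alkyne carbon to the diene end beside the chlorine-bearing carbon, and C2-C7 joins the cyano-bearing carbon to the other diene end. C1-C3 drops to a single bond, C2-C4 drops to a single bond, C1-C4 rises to a double bond, and C5-C7 drops to a double bond. C3 and C2 are stereocentres in the product. By reaction energy is meant the difference between the separate, relaxed molecules of the two sides; the energies are electronic, in the gas phase; the geometries come from B3LYP-D3(BJ)/def2-SVP and stay the same at both levels. At B3LYP/def2-SVP this step's reaction energy is -31.6 kcal/mol; at B3LYP-D3(BJ)/def2-SVP it is -38.5 kcal/mol; that is a shift of -6.9 kcal/mol. In this class, with 121 steps counted, the median shift is -8.6 kcal/mol and eight of ten fall between -10.8 kcal/mol and -6.9 kcal/mol; among those counted, this step lies at the upper end of that span. For a further step in this class, the reaction energy at B3LYP-D3(BJ)/def2-SVP is estimated as the one at B3LYP/def2-SVP less 8.6 kcal/mol, usually to within 2.2 kcal/mol (how far the span above reaches from its median); what the margin covers is the shift's spread among the counted steps, not the error of either level. On this step: -31.6 kcal/mol less 8.6 kcal/mol gives -40.2 kcal/mol, against -38.5 kcal/mol at B3LYP-D3(BJ)/def2-SVP, a gap of 1.7 kcal/mol, inside the margin.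

How often such an estimate holds was counted on some computed cases of the class; for further cases it may hold less often.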